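Read as drawn, the reactant `CS[C:1](=[S:2])[O:4][CH2:5][CH2:6]OC(C)C` carries a methylthio group on the thiocarbonyl carbon C1, a sulfur S2 doubly bonded to that carbon, and an oxygen O4 that links C1 to a chain of two carbons. The chain runs from the methylene carbon C5, bonded to O4, to the carbon C6, which bears the isopropoxy group and two hydrogens, one of them H6. The whole step is written `CS[C:1](=[S:2])[O:4][CH2:5][CH2:6]OC(C)C>>CS[C:1]([SH:2])=[O:4].CC(C)O[CH:6]=[CH2:5]`. The step drawn here, read from left to right, is a Chugaev elimination.

None of the three molecules as drawn holds a ring. The reacting atoms are S2, C1, O4, C5, C6 and H6, and at the saddle point they form a ring of six atoms. The methylthio group on C1 and the isopropoxy group on C6 stand outside that ring, and the bond from each group to its carbon is the same on both sides of the arrow. In the step, C5-O4 breaks and H6-C6 breaks, which parts the reactant into two molecules. In `CS[C:1](=[O:4])[SH:2]`, H6-S2 forms, O4-C1 rises to a double bond and C1-S2 drops to a single bond: C1 now bears the methylthio group, the carbonyl oxygen O4 and the thiol sulfur S2, which holds the former H6. In `[CH2:5]=[CH:6]OC(C)C`, an isopropyl vinyl ether, C6-C5 rises to a double bond: C6 now bears the isopropoxy group and one hydrogen, and C5 is a terminal methylene.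

Electronic energies in the gas phase, barriers from the reactant at its lowest located minimum; both levels on geometries from B3LYP-D3(BJ)/def2-SVP. From B3LYP-D3(BJ)/def2-SVP to ωB97M-V/def2-TZVP this step's barrier goes from 41.2 kcal/mol to 47.4 kcal/mol: by +6.2 kcal/mol. Eight of ten of the 94 steps of its class computed alike show a move between +5.3 kcal/mol and +7.6 kcal/mol, with a median of +6.1 kcal/mol: this step lies inside that span. For a next step of this class computed alike: add the class's median to the barrier at B3LYP-D3(BJ)/def2-SVP and allow for 1.5 kcal/mol: in eight of ten or more of these steps the sum lay that near the barrier at ωB97M-V/def2-TZVP. For this step too the sum came within the allowance: 47.3 kcal/mol, 0.1 kcal/mol from its barrier at ωB97M-V/def2-TZVP; with nothing added the two barriers lie 6.2 kcal/mol apart; this step is itself among the 94 steps counted.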